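In `C[C:7]1=[N:8]C[CH2:6][O:2]1>>C[C:7]([N:8]1C[CH2:6]1)=[O:2]` the bond to be made is N8-C6 and the bond to be broken is C6-O2. This step is classed by the bonds that change in it: a carbon-nitrogen bond forms, a carbon-oxygen bond breaks, a carbon-oxygen single bond becomes a double bond and a carbon-nitrogen double bond becomes a single bond; the other members are steps that start from one molecule, taken from two public data sets and computed anew, that share this pattern. The sorting looks at the changing bonds and at which of them share an atom, at nothing beyond in the molecule; the members hold up to 9 non-hydrogen atoms.

The reactant `C[C:7]1=[N:8]C[CH2:6][O:2]1` is a neutral five-membered ring made up of C7, N8, C6, O2 and one unlabelled methylene carbon. C7 carries a methyl group outside the ring and stands between the two heteroatoms, with a double bond to N8 and a single bond to O2. N8 bears no hydrogen, and its single bond runs to the unlabelled methylene carbon. That carbon is joined to C6, a second methylene carbon with two hydrogens. C6 is joined to O2, the ring oxygen. N8 and C6 share the unlabelled carbon as a neighbour and have no bond between them in the reactant.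

At the saddle point the reacting atoms N8, C6, O2 and C7 form a ring of four atoms. C7-O2 rises to a double bond and C7-N8 drops to a single bond.

The product `C[C:7](=[O:2])[N:8]1C[CH2:6]1` is an amide with a new three-membered ring of N8, C6 and the unlabelled methylene carbon. N8 now bears C7 as its third substituent, and O2 is bonded to C7 alone, as a carbonyl oxygen.

The two barriers told here count from the minimum at the reactant end of the path; in this class one molecule passes through the saddle point; all at B3LYP-D3(BJ)/def2-SVP, geometries and harmonic frequencies too, as an ideal gas at 298.15 K and 1 atm. A Gibbs free energy of activation adds to the electronic barrier the changes in zero-point energy, thermal enthalpy and, times minus the temperature, entropy. In electronic energy the barrier is 61.0 kcal/mol, in free energy 57.4 kcal/mol: this step's correction comes to -3.6 kcal/mol. By itself the entropy term is -0.9 kcal/mol: on one molecule's way to the saddle point, translation and nearly all rotation stay as they were. 46 of this class's steps give a median correction of -1.9 kcal/mol; their middle four fifths span -3.6 kcal/mol to -0.4 kcal/mol; the step told here lies at the lower end of that range. With 1.9 kcal/mol taken off, the electronic barrier met the barrier in free energy within 1.7 kcal/mol in at least four of five counted steps; the same serves for a further step of the class. On this step the rule predicts 59.1 kcal/mol, the calculation finds 57.4 kcal/mol, 1.7 kcal/mol away, inside the margin.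

How often such an estimate holds was counted on some computed cases of the class; for further cases it may hold less often.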